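Here is the step as drawn: `C(Sc1ccccc1)c1oc2c(n1)c[c:5](c(c2)[N+](=O)[O-])[Cl:4].c1cc[c:8](cc1)[O-:6]>>c1[c:8](cccc1)[O:6][c:5]1c([N+]([O-])=O)cc2oc(CSc3ccccc3)nc2c1.[Cl-:4]`.

C5-O6 has to form. C5-Cl4 has to break. One bond forms and one breaks, and I commit to that list.

The change drawn is an attack by an anionic nucleophile at a halogen-bearing aromatic carbon.

Now the neighbours. C5 is a carbon of the six-membered ring and carries Cl4. One ring neighbour of C5 carries the nitro group. The other carries a hydrogen. The six-membered ring is fused to a five-membered ring with one oxygen and one nitrogen. That five-membered ring carries a methylene group, linked through sulfur to a phenyl ring. The phenoxide brings O6, with its formal negative charge, bonded to C8 of its ring.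

Three questions are open. How long are the two reacting bonds at the transition state? Which partner gives electrons? How high does the barrier lie? I take them one at a time.

I begin with the bond that breaks. The substrate has C5-Cl4 of length 1.74 Å at the reactant end of the path. The saddle point shows 1.81 Å for C5-O6 and 1.78 Å for C5-Cl4 in the transition state.

I need one convention now: GFN2-xTB supplied the Wiberg bond orders and the charges. How far has each bond changed at the saddle point? The two reacting bonds stand at C5-O6 with a bond order of 0.50 at the saddle point and C5-Cl4 with a bond order of 0.94. The phenoxide's own link to its ring belongs in the picture too, and I note C8-O6 with a bond order of 1.18.

Next, the electrons. Which partner gives them? The phenoxide has given up charge at the transition state, and the substrate has taken up charge at the transition state.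

I look at the other side of the step. The product has C5-O6 at 1.38 Å at the end of the path.

Energy is the last thing to settle.

OrbMol v2 (a neural network potential) provided geometries and energies.

For what comes now, barriers count from the complex of both partners, as gas-phase electronic energy, if nothing else is said. How high is the climb? The calculation puts the step at a barrier of 17.5 kcal/mol. Where does the step finish? I write down a -18.3 kcal/mol reaction energy, between the two end minima, where the products lie together as one complex. The path began from one initial conformer. The potential approximates ωB97M-V with def2-TZVPD. To match DFT on like steps, the energy of the saddle point was lowered by three tenths of a kcal/mol.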